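`C/[CH:4]=[C:1](/C)N.C[NH:5][CH:9]=O`

Let's start with the bonds that have to change. Two bonds must form, C9-C4 and N5-C1, and one must break, N5-C9. C1-C4 drops to a single bond. Which molecules carry these atoms? In `C/[CH:4]=[C:1](/C)N`, C1 bears a methyl group and an amino group, and C4 bears a methyl group and a hydrogen. In `C[NH:5][CH:9]=O`, N5 bears a methyl group and a hydrogen, and C9 bears the carbonyl oxygen and a hydrogen. Now look at the product, `C[NH:5][C:1](C)(N)[CH:4](C)[CH:9]=O`: C4 holds the formyl group, and C1 holds the methylamino group beside its amino group and its methyl group. You can read it as the two ends of N5-C9 added across C1-C4.

Where does the geometry come from? The saddle point and the minima on both sides were optimised at B3LYP-D3(BJ)/def2-SVP in gas phase. At that saddle point the reacting atoms C1, C4, C9 and N5 form a ring of four atoms. Two questions are open for you. How high is this saddle point? And what do other levels give on these same geometries?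

Unless something else is named, an energy here is an electronic energy at B3LYP-D3(BJ)/def2-SVP in the gas phase, and a barrier is counted from the separated molecules. For this step, the calculation gives a barrier in electronic energy above the separated molecules at B3LYP-D3(BJ)/def2-SVP in the gas phase that comes to 37.5 kcal/mol. Now we keep the basis set and turn to the next level, as a single point on these geometries. That single point yields a barrier in electronic energy above the separated molecules at B3LYP/def2-SVP//B3LYP-D3(BJ)/def2-SVP in the gas phase that comes to 45.9 kcal/mol. What is the shift? In electronic energy in the gas phase, the change from B3LYP-D3(BJ)/def2-SVP to B3LYP/def2-SVP//B3LYP-D3(BJ)/def2-SVP raises the barrier, counted from the separated molecules, by 8.5 kcal/mol. Next comes a different functional with a different basis set, again as a single point, and here you find a barrier in electronic energy above the separated molecules at ωB97M-V/def2-TZVP//B3LYP-D3(BJ)/def2-SVP in the gas phase that comes to 39.3 kcal/mol. And the shift this time? In electronic energy in the gas phase, the change from B3LYP-D3(BJ)/def2-SVP to ωB97M-V/def2-TZVP//B3LYP-D3(BJ)/def2-SVP raises the barrier, counted from the separated molecules, by 1.8 kcal/mol.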